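`[Rh+2:2]<-1<-2<-3<-4(<-[n:3]5nc(Nc6ccc(cc6)Cl)c6ccccc6c5-c5cn(C)n[cH:1]5)(<-[c]5(C)[c]1(C)[c-]2(C)[c]3([c]45C)C)[O:5]C(=[O:6])C`

Rh2 keeps N3 of the phthalazine ring on both sides of the step, and the chlorophenylamino group at the far end of that ring stays untouched, as does the methyl on the pyrazole nitrogen. The step reads:

`[Rh+2:2]<-1<-2<-3<-4(<-[n:3]5nc(Nc6ccc(cc6)Cl)c6ccccc6c5-c5cn(C)n[cH:1]5)(<-[c]5(C)[c]1(C)[c-]2(C)[c]3([c]45C)C)[O:5]C(=[O:6])C>>[Rh+2:2]<-1<-2<-3<-45(<-[n:3]6c(c7ccccc7c(Nc7ccc(Cl)cc7)n6)-c6[c:1]5nn(c6)C)(<-[O:5]=C([OH:6])C)<-[c-]5([c]1(C)[c]4([c]3(C)[c]25C)C)C`

In the drawing Rh2-C1 and H1-O6 form while C1-H1 breaks. What happens here is a carbon-hydrogen cleavage at rhodium in which a bound carboxylate takes the hydrogen. The ligands of Rh2 at the start include pentamethylcyclopentadienyl and acetate. The pyrazole ring hangs on the phthalazine carbon next to N3, and C1 is the pyrazole carbon beside the unmethylated ring nitrogen. The acetate holds the metal through O5, and O6 is its carbonyl oxygen. After the transfer a new metal ring joins N3 and C1, and acetic acid stays on Rh2 through O5. Both geometries and energies come from OrbMol v2, which is a neural network potential. The complex bears a single positive charge, and no counterion was included.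

How far from the metal does C1 stand before its hydrogen leaves? At the start C1 is within reach of Rh2, a contact that is not drawn. Rh2-C1 is 2.66 Å in the reactant form, 2.21 Å at the transition state and 2.00 Å in the product form. Does the hydrogen travel in a line from carbon to oxygen? C1-H1 is 1.09 Å in the reactant form and 1.32 Å at the saddle point. H1-O6 runs from 1.33 Å at the transition state to 0.99 Å in the product form. At the saddle point the angle C1-H1-O6 comes to 165°. Does O5 stay on Rh2 throughout the transfer? Rh2-O5 is 2.10 Å at the saddle point, against 2.05 Å in the reactant form and 2.16 Å in the product form. How do the atoms around the metal open for the incoming carbon? The angle N3-Rh2-C1 is 78° in the transition structure and 77° in the product form, and the angle O5-Rh2-C1 measures 99° in the transition state.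

What separates the three points in energy? OrbMol v2 imitates ωB97M-V/def2-TZVPD, and a small network trained at that level on similar steps corrected the electronic energies. The barrier counts from the form with one free carboxylate arm, not from the chelate. Numbers mean gas-phase electronic energy, measured from the first minimum. The step takes a climb of 9.0 kcal/mol to the saddle point. The barrier rests on one starting conformer. The second minimum sits 8.6 kcal/mol below the first. The electronic energies include no zero-point energy, while a hydrogen moves in this step. The remaining steps of the cycle were not computed.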